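`Br[C:8]#[N+:5][O-:9].C[C:3](Oc1ccccc1)=[CH2:1]`

The ring in which the bonds change here has five atoms: C8, N5 and O9 of `Br[C:8]#[N+:5][O-:9]`, and C1 and C3 of `C[C:3](Oc1ccccc1)=[CH2:1]`. The bromine stands on C8, which is joined to N5 by a triple bond; N5 carries a positive formal charge and is joined by a single bond to O9, which carries a negative one. In the other molecule a double bond joins C1 and C3. C1 is a methylene end with two hydrogens, and C3 carries a methyl group and a phenoxy group.

The open chain has two ends, C8 and O9, and the double bond has two carbons, C1 and C3. Two pairings are open, and each closes a ring. One pairing is drawn `Br[C:8]#[N+:5][O-:9].C[C:3](Oc1ccccc1)=[CH2:1]>>C[C@@:3]1(Oc2ccccc2)[O:9][N:5]=[C:8](Br)[CH2:1]1`. On this path C8-C1 and O9-C3 form, and the carbon with the methyl and phenoxy groups ends up bonded to oxygen: C3 then carries two oxygens, O9 of the ring and the phenoxy oxygen. The other pairing is drawn `Br[C:8]#[N+:5][O-:9].C[C:3](Oc1ccccc1)=[CH2:1]>>C[C@@:3]1(Oc2ccccc2)[C:8](Br)=[N:5][O:9][CH2:1]1`. Here C8-C3 and O9-C1 form, C3 ends up bonded to C8, the carbon that keeps the bromine, and the methylene carbon C1 goes to oxygen. On both paths C1-C3 drops to a single bond, and C8-N5 is drawn as a double bond in the product. Both products are five-membered rings holding one oxygen, one nitrogen and three carbons, and they differ in the sequence of C1 and C3 around the ring.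

By bond order is meant the Wiberg bond order in the IAO basis, at B3LYP-D3(BJ)/def2-SVP. What is open can be put as questions. How long are the two new contacts at each transition state, and how far has each new bond come? How high is each barrier? Which pairing comes with the smaller barrier, and how do the two products compare in energy?

Take the substituted carbon at oxygen path. Its saddle point has lengths of 2.25 Å for C8-C1 and 2.71 Å for O9-C3 at the transition state of the substituted carbon at oxygen path. How far have these two bonds come? C8-C1 has covered 25% of the way to its product bond order, and O9-C3 has covered 12% of the way to its product bond order.

Now the substituted carbon at carbon path, with the other pairing: C3 meets C8 and C1 meets O9. Its saddle point has lengths of 2.27 Å for C8-C3 and 2.33 Å for O9-C1 at the transition state of the substituted carbon at carbon path. The same question applies to these two bonds. C8-C3 has covered 27% of the way to its product bond order, and O9-C1 has covered 25% of the way to its product bond order. As for the position of these saddle points along their paths, the transition state is early in both paths.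

Now the energies. Unless something else is named, barriers are counted from the separated molecules and given in electronic energy, in the gas phase, at ωB97M-V/def2-TZVP//B3LYP-D3(BJ)/def2-SVP. In the calculation, from the substituted carbon at carbon path to the substituted carbon at oxygen path the barrier in electronic energy above the separated molecules at ωB97M-V/def2-TZVP//B3LYP-D3(BJ)/def2-SVP in the gas phase goes down by 6.9 kcal/mol, from 15.9 kcal/mol to 9.0 kcal/mol. The substituted carbon at oxygen path is favoured over the substituted carbon at carbon path, of the paths computed.

The two products contain the same atoms, arranged differently around the ring. For their energies, the calculation finds that the reaction energy in electronic energy between the separate, relaxed molecules of the two sides at ωB97M-V/def2-TZVP//B3LYP-D3(BJ)/def2-SVP in the gas phase on the substituted carbon at oxygen path, -62.5 kcal/mol, is lower than that on the substituted carbon at carbon path, -52.4 kcal/mol. A reader weighing the gap in the barriers can set beside it the calculation's other pair of barriers, where the barrier in electronic energy above the separated molecules at B3LYP-D3(BJ)/def2-SVP in the gas phase on the substituted carbon at carbon path, 9.0 kcal/mol, is higher than that on the substituted carbon at oxygen path, 2.7 kcal/mol.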